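`C=C[N:1]=[N+:6]=[N-:4].N#C[C:7](C#N)=[CH2:8]`

We start at the whiteboard with the bonds. N1-C8 has to form and N4-C7 has to form, and the drawing marks no bond as broken. C8-C7 drops to a single bond, and so does N1-N6. Here is the whole change, with the reacting atoms labelled: `C=C[N:1]=[N+:6]=[N-:4].N#C[C:7](C#N)=[CH2:8]>>C=C[N:1]1[N:6]=[N:4][C:7](C#N)(C#N)[CH2:8]1`.

As drawn, from left to right, this step is a 1,3-dipolar cycloaddition of an azide to an alkene.

Let us take the structures slowly, one at a time. On the left stands `C=C[N:1]=[N+:6]=[N-:4]`: the chain N1, N6, N4 carries formal charges, plus on N6 and minus on N4, and N1 also bears the vinyl group. Beside it stands `N#C[C:7](C#N)=[CH2:8]`: C7 bears two cyano groups, and C8 is a methylene end, joined to C7 by a double bond. N1 ends up bonded to C8, and N4 ends up bonded to C7. The vinyl group stays on N1, and both cyano groups stay on C7.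

The drawn product is `C=C[N:1]1[CH2:8][C:7](C#N)(C#N)[N:4]=[N:6]1`, and it holds a five-membered ring. That ring runs N1, N6, N4, C7, C8 and back to N1, with a double bond between N6 and N4. It carries no formal charges.

What the drawing leaves open is energy and progress, and we take both along the path from the reactant end. We fix our terms now. The level is B3LYP-D3(BJ)/def2-SVP in the gas phase, the energies are given in electronic energy and a barrier is counted from the complex of the two partners, unless something else is named. By bond order is meant the Wiberg bond order in the IAO basis, by charge the IAO charge.

Our eyes stay on the two pairs of atoms that have to bond, N1 with C8 and N4 with C7. Where does the transition state lie? The transition state is reached at 46% of the stretch of the path in which the bonds change. Look there at N1-C8 and N4-C7: at 46% of the stretch of the path in which the bonds change, the electronic energy at B3LYP-D3(BJ)/def2-SVP in the gas phase is 16.3 kcal/mol above the complex of the two partners, with N1-C8 at 1.92 Å (bond order 0.46), N4-C7 at 2.43 Å (0.22).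

How high is the barrier? The calculation finds a 16.3 kcal/mol barrier above the complex of the two partners, in electronic energy at B3LYP-D3(BJ)/def2-SVP in the gas phase. Beside it stands a 20.0 kcal/mol barrier above the complex of the two partners, in electronic energy at ωB97M-V/def2-TZVP//B3LYP-D3(BJ)/def2-SVP in the gas phase.

How far have the two forming bonds come at that saddle point, measured in bond order? The two forming bonds have made 36% of their change in bond order at the transition state, on average: by that measure (under 40% early, over 60% late) it is early; where it lies on the way, in per cent of the stretch, is another measure. The path has a single stage.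

Now we move on along the path and look again at N1-C8 and N4-C7: at 73% of the stretch of the path in which the bonds change, the electronic energy at B3LYP-D3(BJ)/def2-SVP in the gas phase is 5.5 kcal/mol above the complex of the two partners, with N1-C8 at 1.58 Å (bond order 0.85), N4-C7 at 2.11 Å (0.52). At 73% of that stretch the path is not yet at its end: the energy there lies 15.8 kcal/mol above the minimum at the product end of the path. For the step as drawn, the calculation gives a reaction energy of -10.3 kcal/mol between the minima at the two ends of the path, in electronic energy at B3LYP-D3(BJ)/def2-SVP in the gas phase.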